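`C1[C@@H]2[C@H]1[CH2:9][C@@H:5]2[OH:2]`

A hydroxyl group sits on C5, and the carbon next to it, C9, is a methylene carbon: `C1[C@@H]2[C@H]1[CH2:9][C@@H:5]2[OH:2]>>C1[C@@H]([CH:5]=[O:2])[C@H]1[CH3:9]`. What else can the drawing tell? The reactant is a bicycle of five carbons in which a three-membered ring shares an edge with a four-membered ring. C5 and C9 both lie outside the cyclopropane unit, and each is bonded to one of the two shared carbons. On the other side of the arrow the cyclopropane ring remains. It carries an aldehyde group built from C5 and O2 on one carbon and a methyl group built around C9 on the neighbouring carbon.

Which bonds have to change? C5-C9 breaks, O2-H2 breaks, C9-H2 forms, and O2-C5 rises to a double bond. H2 has to pass from O2 to C9 across a ring of four atoms: H2, O2, C5 and C9.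

What should such a step cost? The forecaster reasoned that a hydrogen carried across so short a loop would pay dearly for poor overlap along the bridge. It expected some relief from the bent bonds of the small ring next to C5. Even with that relief, the barrier should stand well above the usual ionic or pericyclic range. And which bond should give way first? The forecaster expected C5-C9 to yield before the hydrogen was committed to C9. It reasoned that carbonyl character at C5 would make C9 ready to accept H2. From this the forecaster concluded that the transition state would be central. The forecaster pictured a single saddle with no intermediate, and it concluded that the path would run in one stage.

Those are claims, and testing them takes energies and bond orders along the path. The terms come first: the level is B3LYP-D3(BJ)/def2-SVP in the gas phase and the energies are given in electronic energy, unless something else is named; a barrier is counted from the minimum at the reactant end of the path. For the bonds, charges are IAO charges and bond orders are Wiberg bond orders in the IAO basis.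

Which atoms deserve watching? H2 with its two neighbours O2 and C9, and the pair C5 and C9. The first place to look is near the start of the stretch. At 3% of the stretch of the path in which the bonds change the electronic energy at B3LYP-D3(BJ)/def2-SVP in the gas phase is 34.6 kcal/mol above the minimum at the reactant end of the path, with C9-H2 at 2.05 Å (bond order 0.01), O2-H2 at 0.97 Å (0.79), C5-C9 at 1.90 Å (0.89).

Next, how high does the path go? The calculation gives a barrier of 72.9 kcal/mol in electronic energy above the minimum at the reactant end of the path at B3LYP-D3(BJ)/def2-SVP in the gas phase. Beside it stands a barrier of 74.8 kcal/mol in electronic energy above the minimum at the reactant end of the path at ωB97M-V/def2-TZVP//B3LYP-D3(BJ)/def2-SVP in the gas phase. The blind forecast of 70.0 kcal/mol for the barrier in electronic energy above the minimum at the reactant end of the path at B3LYP-D3(BJ)/def2-SVP in the gas phase was 2.9 kcal/mol too low.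

Where on the path does that summit lie? The transition state lies at 39% of the stretch of the path in which the bonds change. What does the molecule look like there? H2 is the atom to inspect, with O2 on one side and C9 on the other. At 39% of the stretch of the path in which the bonds change the electronic energy at B3LYP-D3(BJ)/def2-SVP in the gas phase is 72.9 kcal/mol above the minimum at the reactant end of the path, with C9-H2 at 1.52 Å (bond order 0.23), O2-H2 at 1.29 Å (0.28), C5-C9 at 1.96 Å (0.46). The blind forecast that the transition state would be central holds: judged by how far the bond changes have come, the transition state is central.

Can a single geometry say how the bonds share out the work, or do they change together or one after the other? Each bond needs its own mark along the stretch. O2-H2 is half changed at 32% of the stretch of the path in which the bonds change, C5-C9 is half changed at 38% of that stretch, and C9-H2 is half changed at 53% of that stretch. The saddle point itself adds a comparison: at the transition state, C5-C9 is further along than C9-H2. A second comparison concerns the hydrogen: at the transition state, C9-H2 is less advanced than O2-H2. As for the sequence, the blind forecast that C5-C9 would change before C9-H2 along the path has the numbers leaning in its favour: they put C5-C9 ahead, though not by enough on every measure for a firm call.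

And how many stages does the path have? The forecast that the path would run in one stage holds: the path runs in one stage.

One place remains to inspect, at the far end of the stretch. At 98% of the stretch of the path in which the bonds change the electronic energy at B3LYP-D3(BJ)/def2-SVP in the gas phase is 19.3 kcal/mol above the minimum at the reactant end of the path, with C9-H2 at 1.08 Å (bond order 0.84), O2-H2 at 1.84 Å (0.01), C5-C9 at 2.18 Å (0.05). The point at 98% of that stretch is not the path's end: its energy stands 42.7 kcal/mol above the minimum at the product end of the path. The step has a reaction energy of -23.4 kcal/mol in electronic energy between the minima at the two ends of the path at B3LYP-D3(BJ)/def2-SVP in the gas phase.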